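`[Rh+2:3]<-1<-2<-3<-4(<-[n:6]5c(-c6[cH:1]c7c(o6)cccc7)cc(c(c5OC)C#N)-c5oc(C)cc5)([O:4]C(C(C)(C)C)=[O:2])<-[c]5([c-]4([c]3([c]1([c]25C)C)C)C)C`

Rh3 keeps its hold on N6 and on O4 across this step, and the methoxy, nitrile and methylfuran groups on the pyridine stay as they are. The step, start to end: `[Rh+2:3]<-1<-2<-3<-4(<-[n:6]5c(-c6[cH:1]c7c(o6)cccc7)cc(c(c5OC)C#N)-c5oc(C)cc5)([O:4]C(C(C)(C)C)=[O:2])<-[c]5([c-]4([c]3([c]1([c]25C)C)C)C)C>>[Rh+2:3]1<-2<-3<-4<-5(<-[O:4]=C(C(C)(C)C)[OH:2])(<-[c]6([c]2(C)[c]5(C)[c]3(C)[c-]46C)C)<-[n:6]2c(cc(c(c2OC)C#N)-c2oc(C)cc2)-c2[c:1]1c1c(o2)cccc1`

In kind, the step is a metalation of an aromatic carbon by rhodium, with the proton passed to a bound carboxylate. By the drawing, Rh3-C1 and H1-O2 form, and C1-H1 breaks. Behind both geometries and energies stands the neural network potential OrbMol v2. The ligands on Rh3 at the start include pentamethylcyclopentadienyl and pivalate. The benzofuran hangs from the pyridine carbon beside N6, and C1 is its ring carbon bearing H1. It is not drawn, but at the start C1 is in contact with Rh3. The whole carries one positive charge, and no counterion was included. The start is the form with one carboxylate arm free, and the cost of reaching it from the chelate is left out. O2 is that free arm.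

The forecast was made with the kind of step, the drawing and a short note on the start in hand, and no number. The forecaster saw a cationic, electron-poor rhodium under an electron-rich ring, with N6 anchoring the substrate, O2 free to act as the internal base, and no ligand needing to leave, since the contact at C1 left little to reorganise. It judged C1, the three-position of a benzofuran, to be an electron-rich carbon that gives readily to the metal, and it pictured a concerted six-membered transition state with substantial metal-carbon bonding, helped by a fairly strong base and by closure of a five-membered metallacycle through N6. Against that it weighed the methoxy group beside N6 pressing on the methyl groups of the ring and twisting the pyridine, and the fused benzo ring beside C1 adding strain as the two aromatic units came into line. It took the nitrile as weakening the pyridine as a donor, which left the metal slightly more electrophilic. The contact at the start also stabilised the reference minimum, and on balance it settled on a modest barrier. At the saddle point it placed the rhodium-carbon bond as nearly formed, a little longer than in the product, with the proton roughly midway in transfer.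

Here is what the calculation found. Rh3-C1 is 2.55 Å at the outset, 2.23 Å at the top and 2.06 Å at the finish. The guess for Rh3-C1 at the saddle point, 2.20 Å, was 0.03 Å too short. C1-H1 is 1.08 Å at the outset and 1.34 Å at the top. For C1-H1 at the saddle the guess came to 1.36 Å, 0.02 Å too long. H1-O2 moves from 1.29 Å at the top to 0.98 Å at the finish. The angle C1-H1-O2 is 170° at the top. Rh3-O4 comes to 2.12 Å at the top, against 2.07 Å at the outset and 2.19 Å at the finish. The angle O4-Rh3-C1 is 97° at the top. The angle N6-Rh3-C1 is 79° at the top and 78° at the finish. The five-membered ring through Rh3, N6 and C1 is complete at the finish.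

OrbMol v2 aims to copy ωB97M-V/def2-TZVPD; a small network taught at this level on like steps corrected its electronic energies. Electronic energies include no zero-point energy, and a hydrogen moves in this step. The zero is the starting minimum, in gas-phase electronic energy. The computation gives an activation barrier of 11.8 kcal/mol. The path was traced from a single initial conformer. For the barrier the guess was 11.0 kcal/mol, 0.8 kcal/mol too low. The end lies at -0.9 kcal/mol against the start, which counts as level. The other steps of the cycle were not computed.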